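`C/[CH:5]=[CH:2]\[CH2:1][SiH3:7]>>C[C@@H:5]([CH:2]=[CH2:1])[SiH3:7]`

`c1ccc(/[CH:5]=[CH:2]\[CH2:1][SiH3:7])cc1>>c1ccc([C@H:5]([SiH3:7])[CH:2]=[CH2:1])cc1`

Taken from left to right as drawn, the one reaction is a 1,3-silyl shift of an allylsilane and so is the other.

Same in both reactions: a chain of three carbons, C1, C2 and C5, and a silyl group with its silicon labelled Si7. On the left-hand side of the methyl member and of the phenyl member alike, Si7 is bonded to the methylene carbon C1, and C2 and C5 share the double bond. The right-hand side of each has the new Si7-C5 bond, and Si7-C1 is lost. C1-C2 rises to a double bond and C2-C5 drops to a single bond. Note for later: C5 carries four different groups on the right-hand side, and each product is drawn as one mirror form. The one group changed from member to member is a methyl group in the methyl member and a phenyl group in the phenyl member. On both sides it stands directly on C5, an atom whose bonds change: on the left a carbon of the double bond, on the right the carbon that holds Si7.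

The four reaction energies are computed at B3LYP-D3(BJ)/def2-SVP for the gas phase; both reaction energies are defined alike: the difference between the reactant and the product, each at its lowest located minimum, with the left-hand side subtracted; two reaction energies within 1.0 kcal/mol of each other are too close to call; otherwise the more negative one is named as the lower; reactants and products keep the structures optimised at B3LYP-D3(BJ)/def2-SVP, where their harmonic frequencies are computed as well; in the free energies the temperature is 298.15 K and each molecule is an ideal gas at 1 atm. The reaction energies in electronic energy are 3.1 kcal/mol (the methyl member) and 4.8 kcal/mol (the phenyl member); the methyl member's reaction energy is the lower of the two, by 1.7 kcal/mol. In free energy the reaction energy of the methyl member is 4.0 kcal/mol and that of the phenyl member 4.6 kcal/mol; the two differ by 0.6 kcal/mol: too close to call. The phenyl member's reaction energy less the methyl member's equals the energy of an exchange on paper, in which the phenyl member's reaction runs forwards and the methyl member's backwards. From electronic energy to free energy, +0.9 kcal/mol is the shift of the methyl member's reaction energy and -0.2 kcal/mol that of the phenyl member's; the difference between the two changes by 1.1 kcal/mol, from +1.7 kcal/mol to +0.6 kcal/mol. The count for this class covers 241 pairs built from 183 reactions: the median shift of a reaction energy is 0.4 kcal/mol in size, the median change of a difference 0.4 kcal/mol; eight in ten differences change by 0.9 kcal/mol or less; ranking is possible in electronic energy for 133 pairs: in free energy the ranking comes out the same in 111, opposite in none, too close to call in 22; this pair was itself counted. For one more pair from the class, the difference in electronic energy serves as the estimate in free energy, to within 0.9 kcal/mol eight times out of ten; the ranking is kept in 111 of 133 ranked pairs; here the difference is no steadier than a single reaction energy, whose median shift is 0.4 kcal/mol against 0.4 kcal/mol; the 0.9 kcal/mol reflects how the differences scatter, not how accurate the harmonic treatment is. Held against that rule, this pair's difference changes by 1.1 kcal/mol, outside the rule's 0.9 kcal/mol; and a ranking is possible in electronic energy (the methyl member lower) but not in free energy.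

How often such an estimate holds was counted on some computed cases of the class; for further cases it may hold less often.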